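How much does the barrier of this reaction depend on the level of theory, if the structures stay as they are?

The bonds come first: in `[CH:1]#[N+:8][CH2-:3].CN(C)C(=O)C[C:7]#[CH:9]>>CN(C)C(=O)C[C:7]1=[CH:9][CH:1]=[N:8][CH2:3]1` two have to be made, C1-C9 and C3-C7, and none has to be broken. C9-C7 and C1-N8 are each drawn as a triple bond on the left and as a double bond on the right. In the first molecule, C1 carries one hydrogen and is joined to N8, which bears the formal positive charge. C3, a methylene end with the formal negative charge, is joined to N8 as well. In the second molecule, C9 is the terminal alkyne carbon, and C7 carries the methylene group that leads to the dimethylamide group. With C1 joined to C9 and C3 joined to C7, a ring of five atoms stands: C7, C9, C1, N8 and C3.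

The step drawn here, read from left to right, is a 1,3-dipolar cycloaddition of a nitrile ylide to an alkyne.

Now your question. The calculation located the saddle point and the minima on both sides at B3LYP-D3(BJ)/def2-SVP. Every other level in this answer is a single point on those structures: the atoms stay where that optimisation put them, and only the energy is evaluated anew. What does each of those levels do to the barrier, in which direction and by how much? And what barrier stands at each one?

One convention comes before any number: energies are given in electronic energy at B3LYP-D3(BJ)/def2-SVP in the gas phase and a barrier is counted from the separated molecules, unless something else is named.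

Start with a change of basis set alone. In electronic energy in the gas phase, the change from B3LYP-D3(BJ)/def2-SVP to B3LYP-D3(BJ)/def2-TZVP//B3LYP-D3(BJ)/def2-SVP raises the barrier, counted from the separated molecules, by 2.2 kcal/mol. Now keep that basis set and change to another functional. In electronic energy in the gas phase, the change from B3LYP-D3(BJ)/def2-SVP to PBE0-D3(BJ)/def2-TZVP//B3LYP-D3(BJ)/def2-SVP moves the barrier, counted from the separated molecules, by 0.7 kcal/mol: the two values count as about the same. A third functional on that basis set comes next. In electronic energy in the gas phase, the change from B3LYP-D3(BJ)/def2-SVP to ωB97M-V/def2-TZVP//B3LYP-D3(BJ)/def2-SVP raises the barrier, counted from the separated molecules, by 3.0 kcal/mol. The remaining level differs in both functional and basis set. In electronic energy in the gas phase, the change from B3LYP-D3(BJ)/def2-SVP to M06-2X/6-311+G(d,p)//B3LYP-D3(BJ)/def2-SVP raises the barrier, counted from the separated molecules, by 2.1 kcal/mol.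

Now the barriers themselves, in that order. The reference value is a barrier that comes to 4.7 kcal/mol in electronic energy above the separated molecules at B3LYP-D3(BJ)/def2-SVP in the gas phase. With the basis set changed, the calculation gives a barrier that comes to 6.9 kcal/mol in electronic energy above the separated molecules at B3LYP-D3(BJ)/def2-TZVP//B3LYP-D3(BJ)/def2-SVP in the gas phase. Then comes a barrier that comes to 5.4 kcal/mol in electronic energy above the separated molecules at PBE0-D3(BJ)/def2-TZVP//B3LYP-D3(BJ)/def2-SVP in the gas phase. The third functional yields a barrier that comes to 7.7 kcal/mol in electronic energy above the separated molecules at ωB97M-V/def2-TZVP//B3LYP-D3(BJ)/def2-SVP in the gas phase. The remaining single point yields a barrier that comes to 6.8 kcal/mol in electronic energy above the separated molecules at M06-2X/6-311+G(d,p)//B3LYP-D3(BJ)/def2-SVP in the gas phase.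

What about the two ends of the step, the separated molecules and the finished ring? Here the reference value is a reaction energy that comes to -93.7 kcal/mol in electronic energy between the separate, relaxed molecules of the two sides at B3LYP-D3(BJ)/def2-SVP in the gas phase. The single points, in the order used above, yield a reaction energy that comes to -88.0 kcal/mol in electronic energy between the separate, relaxed molecules of the two sides at B3LYP-D3(BJ)/def2-TZVP//B3LYP-D3(BJ)/def2-SVP in the gas phase and a reaction energy that comes to -100.1 kcal/mol in electronic energy between the separate, relaxed molecules of the two sides at PBE0-D3(BJ)/def2-TZVP//B3LYP-D3(BJ)/def2-SVP in the gas phase. They also yield a reaction energy that comes to -96.1 kcal/mol in electronic energy between the separate, relaxed molecules of the two sides at ωB97M-V/def2-TZVP//B3LYP-D3(BJ)/def2-SVP in the gas phase and a reaction energy that comes to -93.6 kcal/mol in electronic energy between the separate, relaxed molecules of the two sides at M06-2X/6-311+G(d,p)//B3LYP-D3(BJ)/def2-SVP in the gas phase.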